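What sits on the reacting atoms of `C[n:7]1[n:8][n:9][c:5](-c2cccc(C#N)c2)[n:3]1`? N7 carries a methyl group. C5 carries a benzene ring, and that ring bears a cyano group meta to its bond to C5. N3, N8 and N9 carry no substituent.

How are these atoms joined? They make up a ring of five members, four nitrogens and one carbon. N3 lies between the two substituted atoms, bonded to both C5 and N7. N8 and N9 form the other side of the ring, with N8 bonded to N7 and N9 bonded to C5.

What does the step do to this molecule? The reaction as drawn is `C[n:7]1[n:8][n:9][c:5](-c2cccc(C#N)c2)[n:3]1>>C[N-:7][N+:3]#[C:5]c1cccc(C#N)c1.[N:8]#[N:9]`. The step drawn here, read from left to right, is a loss of dinitrogen from a 2,5-disubstituted tetrazole to a nitrile imine.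

Which bonds are lost? Two ring bonds break: C5-N9 and N7-N8. N8 and N9 stay bonded to each other and leave as `[N:8]#[N:9]`, in which N8-N9 is drawn as a triple bond.

What is new in the other product? The nitrile imine `C[N-:7][N+:3]#[C:5]c1cccc(C#N)c1` is an open chain running from C5 through N3 to N7. C5-N3 is drawn there as a triple bond, N3 bears a positive formal charge, and N7 bears a negative formal charge. C5 keeps the benzene ring and N7 keeps the methyl group. The cyano group takes part in none of the bond changes as drawn.

The geometries come from B3LYP-D3(BJ)/def2-SVP; the barriers, electronic energies in the gas phase, count from the minimum at the reactant end of the path. From B3LYP-D3(BJ)/def2-SVP to ωB97M-V/def2-TZVP this step's barrier goes from 44.8 kcal/mol to 52.9 kcal/mol: by +8.1 kcal/mol. Eight of ten of the 59 steps of its class computed alike show a move between +7.3 kcal/mol and +8.0 kcal/mol, with a median of +7.6 kcal/mol: this step lies over the upper end of that span. The barrier at B3LYP-D3(BJ)/def2-SVP with the class's median added came within 0.4 kcal/mol of the barrier at ωB97M-V/def2-TZVP in eight of ten or more of these steps: allow for as much on a next step of the class. This step's own sum, 52.4 kcal/mol, misses its barrier at ωB97M-V/def2-TZVP by 0.5 kcal/mol: more than the allowance; with nothing added the two barriers lie 8.1 kcal/mol apart; this step is itself among the 59 steps counted.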